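Start with what hangs on the reacting atoms. The ylide `C/[N+:6]([CH2-:5])=[CH:9]\c1ccc(F)cc1` has two carbon ends joined through N6, which carries a methyl group and the formal plus charge. C5 is a bare methylene end with the formal minus charge. C9 carries one hydrogen and the fluorophenyl ring, and it is drawn with a double bond to N6. The partner is the small alkyne `CS[C:8]#[CH:4]`. C8 carries the methylthio group and C4 carries a hydrogen, with nothing else on either carbon.

Two ends meet two ends, so the partners can line up in two ways, and each way makes two new carbon-carbon bonds in one step. The path named substituted carbon at substituted carbon joins C9 to C8 and C5 to C4: `C/[N+:6]([CH2-:5])=[CH:9]\c1ccc(F)cc1.CS[C:8]#[CH:4]>>CS[C:8]1=[CH:4][CH2:5][N:6](C)[C@@H:9]1c1ccc(F)cc1`. Its product is `CS[C:8]1=[CH:4][CH2:5][N:6](C)[C@@H:9]1c1ccc(F)cc1`, where the sulfur-bearing ring carbon C8 is bonded to C9, the carbon with the aryl ring. The path named substituted carbon at unsubstituted carbon swaps the pairing, joining C9 to C4 and C5 to C8: `C/[N+:6]([CH2-:5])=[CH:9]\c1ccc(F)cc1.CS[C:8]#[CH:4]>>CS[C:8]1=[CH:4][C@H:9](c2ccc(F)cc2)[N:6](C)[CH2:5]1`. Its product is `CS[C:8]1=[CH:4][C@H:9](c2ccc(F)cc2)[N:6](C)[CH2:5]1`, where C8 is bonded to the methylene carbon C5 and C4 is bonded to C9. Each product is a five-membered ring with N6 in it. On both paths C9-N6 drops to a single bond, and the triple bond between C4 and C8 ends as a double bond.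

From these structures the forecaster reasoned that the two ends of the ylide would be unequal. It thought that C5 would be the more nucleophilic end, because the charge on C9 would spread into the fluorophenyl ring. It reasoned that the sulfur lone pair would push electron density onto C4 and leave C8 as the more electrophilic alkyne carbon. The best match should therefore join C5 to C8. The forecaster argued that the other pairing would force the aryl-bearing C9 and the sulfur-bearing C8 together on one forming bond. The forecaster expected that the substituted carbon at unsubstituted carbon path would have the lower barrier.

Now the barriers. Barriers are counted from the separated molecules; unless something else is named they are given in electronic energy, in the gas phase, at ωB97M-V/def2-TZVP//B3LYP-D3(BJ)/def2-SVP. The blind forecast that the substituted carbon at unsubstituted carbon path would have the lower barrier does not hold: the barrier in electronic energy above the separated molecules at ωB97M-V/def2-TZVP//B3LYP-D3(BJ)/def2-SVP in the gas phase on the substituted carbon at unsubstituted carbon path, -4.9 kcal/mol, and that on the substituted carbon at substituted carbon path, -4.3 kcal/mol, are about the same.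

Next, a look at the forming bonds at each saddle point. Bond orders are Wiberg bond orders in the IAO basis, at B3LYP-D3(BJ)/def2-SVP. C9-C8 stands at 10% of its change in bond order at the transition state of the substituted carbon at substituted carbon path, and C5-C4 stands at 15% of its change in bond order. Across the fork, C9-C4 stands at 17% of its change in bond order at the transition state of the substituted carbon at unsubstituted carbon path, and C5-C8 stands at 15% of its change in bond order.

With both saddle points in view, the two barriers can be set next to each other. The barrier in electronic energy above the separated molecules at ωB97M-V/def2-TZVP//B3LYP-D3(BJ)/def2-SVP in the gas phase of the substituted carbon at substituted carbon path and that of the substituted carbon at unsubstituted carbon path lie 0.6 kcal/mol apart, which counts as about the same. The substituted carbon at unsubstituted carbon path and the substituted carbon at substituted carbon path lie too close to name a winner.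

What, then, can be told about the two transition states themselves? The transition state is early in both paths. Taking the two new bonds as a pair, the mean share of their change in bond order that the two forming bonds have made at the transition state of the substituted carbon at unsubstituted carbon path, 16%, and that at the transition state of the substituted carbon at substituted carbon path, 13%, are about the same. The balance between the two new bonds is the next thing to read. The synchronicity at the transition state of the substituted carbon at substituted carbon path, 0.78, is smaller than that at the transition state of the substituted carbon at unsubstituted carbon path, 0.93.

Then come the two ring products themselves. The reaction energy in electronic energy between the separate, relaxed molecules of the two sides at ωB97M-V/def2-TZVP//B3LYP-D3(BJ)/def2-SVP in the gas phase on the substituted carbon at substituted carbon path, -90.3 kcal/mol, is higher than that on the substituted carbon at unsubstituted carbon path, -92.1 kcal/mol.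

One more look at the barriers, this time with the functional that gave the geometries: the barrier in electronic energy above the separated molecules at B3LYP-D3(BJ)/def2-SVP in the gas phase on the substituted carbon at unsubstituted carbon path, -6.3 kcal/mol, and that on the substituted carbon at substituted carbon path, -6.4 kcal/mol, are about the same.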